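On the left of `COC(=O)O[C@@H:9](C)[C:2](=O)[CH:6]=[N+:3]=[N-:1]>>COC(=O)O[C@@H:9](C)[CH:6]=[C:2]=O.[N:3]#[N:1]`, the carbon C9 carries one hydrogen, a methyl group and the oxygen of a methyl carbonate group, and it is drawn as a stereocentre. Its remaining bond runs to C2, the carbon of a ketone carbonyl group. C2 is also bonded to C6, which bears one hydrogen and the diazo group, with N3 as the central nitrogen, formally positive, and N1 as the terminal nitrogen, formally negative. The step drawn here, read from left to right, is a Wolff rearrangement. The reactant is a single molecule, a diazo ketone. The product side holds two molecules: a ketene and dinitrogen. In the ketene, C6 bears one hydrogen and C9, and C6, C2 and the carbonyl oxygen form a chain of two double bonds. Dinitrogen is made up of N3 and N1, which leave C6 as one unit. The new single bond is C9-C6. C9-C2 breaks, and C6-N3 breaks. C2-C6, a single bond on the left, rises to a double bond. N3-N1, a double bond on the left, rises to a triple bond. Neither product carries a formal charge. Each reaction energy is taken between the separate, relaxed molecules of the two sides; all energies are electronic energies in the gas phase; one set of geometries, optimised at B3LYP-D3(BJ)/def2-SVP, serves both levels. For this step the calculation gives a reaction energy of -33.5 kcal/mol at M06-2X/def2-TZVP and of -34.9 kcal/mol at ωB97M-V/def2-TZVP; that is a shift of -1.4 kcal/mol. For this class (110 counted steps), the same change of level shifts the reaction energy by -1.4 kcal/mol in the median, by -1.6 kcal/mol to -1.2 kcal/mol in eight of ten; among those counted, this step lies inside that span. For a further step of this class, take 1.4 kcal/mol off its reaction energy at M06-2X/def2-TZVP to estimate the one at ωB97M-V/def2-TZVP, give or take 0.2 kcal/mol, as far as that span reaches from the median; the margin tells how well the one level can stand in for the other in this class, not how accurate either is. On this step -33.5 kcal/mol less 1.4 kcal/mol gives -34.9 kcal/mol, which is the value computed at ωB97M-V/def2-TZVP to the tenth.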